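At the reactant end of the path no bond has started to change, and the molecule is `C[C@H:3]([C:1](C(=O)C(F)(F)F)=[O:7])[Si:9](C)(C)C`. The reaction as drawn, with its reacting atoms labelled, is `C[C@H:3]([C:1](C(=O)C(F)(F)F)=[O:7])[Si:9](C)(C)C>>C/[CH:3]=[C:1](\C(=O)C(F)(F)F)[O:7][Si:9](C)(C)C`. The step drawn here, read from left to right, is a 1,3-shift of a silyl group from carbon to oxygen.

What kind of molecule stands at the start? Its carbon backbone runs from a methyl group through C3 and C1 to a neighbouring carbonyl carbon, and that carbon ends in a trifluoromethyl group. Two carbonyl groups therefore stand side by side: C1 with O7, and next to it a carbonyl group whose atoms carry no labels. The molecule is a diketone with a silyl group on the carbon beside one of its carbonyl groups.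

What does C3 bear? It has four neighbours: a methyl group, a hydrogen, Si9 and C1. The structure is drawn with a defined configuration at this carbon. Si9 carries three methyl groups, and with C3 these complete its four bonds, so the group is a trimethylsilyl group.

What stands at the other end of the reacting atoms? C1 has three neighbours: C3, O7 and the carbonyl carbon of a trifluoroacetyl group. That group sits on C1 in both structures, and it is drawn the same on both sides.

Which bonds are made and lost? One bond forms and one breaks. Si9-O7 forms. Si9-C3 breaks. The silicon atom moves from carbon to oxygen and keeps its three methyl groups.

What becomes of the two bonds between C3 and O7? C3-C1 rises to a double bond. C1-O7 drops to a single bond. Neither of these two breaks: C1 stays joined to both C3 and O7.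

What stands at the product end? The structure is `C/[CH:3]=[C:1](/[O:7][Si:9](C)(C)C)C(=O)C(F)(F)F`, a silyl enol ether. C3 now has three neighbours, namely the methyl group, the hydrogen and C1, and it is no longer a stereocentre. O7 links C1 to Si9. The product keeps one carbonyl group, the one in the trifluoroacetyl group, where the reactant has two. Nothing is added and nothing is lost: reactant and product are isomers, one molecule on each side.

How far a bond has come means the share that it has made of its change in Wiberg bond order between the path's two ends; energies are electronic, at B3LYP-D3(BJ)/def2-SVP, in the gas phase, counted from the minimum at the reactant end of the path. 31.8 kcal/mol up to the saddle point, -17.8 kcal/mol from end to end of the path. At the saddle point Si9-O7 measures 2.07 Å (bond order 0.34) and Si9-C3 measures 2.30 Å (bond order 0.34).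

The 136 steps of its class, computed alike, have a median of 54% for how far the two forming and breaking bonds have come at the saddle point, and eight of ten lie between 52% and 55%; here it is 50% on the mean: this step lies under the lower end of that span. Up to a reaction energy of -7.9 kcal/mol, their median, these steps make up the more downhill half, with saddle points at a median of 53%; the other half at 54%: within a point of each other: in this class the two halves do not part; this step is of the more downhill half. Three classes, computed alike and ordered by their median reaction energies, each with that median and, behind it, the median of how far the bonds have come at its saddle points: a 1,3-dipolar cycloaddition of a sulfine (a thiocarbonyl oxide) to an alkyne, 633 steps: -56.9 kcal/mol, 30%; a 1,3-dipolar cycloaddition of an azimine to an alkene, 202 steps: -29.3 kcal/mol, 39%; this step's class, 136 steps: -7.9 kcal/mol, 54%. In this step's class the bonds have come within 2 points of the class's median in eight of ten or more of the steps: so much to allow for on a next step of the class. At the more reliable ωB97M-V/def2-TZVP the median reaction energy for the 1,3-dipolar cycloaddition of a sulfine to an alkyne would be about -49 kcal/mol in place of -56.9 kcal/mol.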